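Which bonds are made and broken in `COC(OC)/C(C)=[C:6]1\[CH2:5][C:1](=O)[O:9]1>>COC(OC)C(C)=[C:6]=[O:9].O=[C:1]=[CH2:5]`, and what are the molecules on its two sides?

As drawn, from left to right, this step is a [2+2] cycloreversion of a 4-alkylidene beta-lactone to two ketenes.

C5-C6 breaks and C1-O9 breaks, and these are the two bonds gone on the product side. C5-C1 rises to a double bond and O9-C6 rises to a double bond; these two double bonds are what is new, each between atoms already joined in the reactant.

The left side is one molecule, `COC(OC)/C(C)=[C:6]1\[CH2:5][C:1](=O)[O:9]1`, a lactone whose four-membered ring holds three carbons and one oxygen. Its ring runs from C6 to the methylene carbon C5, on to the carbonyl carbon C1, to the ring oxygen O9 and back to C6. Outside the ring, C6 carries a double bond to a carbon that bears a methyl group and a dimethoxymethyl group. The right side is two molecules. The substituted ketene `COC(OC)C(C)=[C:6]=[O:9]` contains C6 and O9, with C6 as its central carbon. The unsubstituted ketene `[CH2:5]=[C:1]=O` contains C1 and C5, with C1 as its central carbon and C5 as its methylene end.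

One set of geometries, optimised at B3LYP-D3(BJ)/def2-SVP, serves both levels; all energies are electronic energies in the gas phase; reaction energies are differences between the separate, relaxed molecules of the two sides. This step's reaction energy reads 26.2 kcal/mol at B3LYP/def2-SVP and 30.1 kcal/mol at B3LYP-D3(BJ)/def2-SVP: the reaction energy shifts by +3.9 kcal/mol. Within the class, over 54 counted steps, the median shift is +3.9 kcal/mol and eight of ten fall between +3.2 kcal/mol and +5.5 kcal/mol; this step, one of those counted, lies inside that span. With a further step of this class in hand, its reaction energy at B3LYP/def2-SVP plus 3.9 kcal/mol stands for the one at B3LYP-D3(BJ)/def2-SVP; 1.6 kcal/mol is the margin, as far as that span reaches from the median; the margin tells how well the one level can stand in for the other in this class, not how accurate either is. Worked on this step, 26.2 kcal/mol plus 3.9 kcal/mol makes 30.1 kcal/mol: the value at B3LYP-D3(BJ)/def2-SVP, to the tenth.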